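`CC(=O)c1cn[c:1]([N:4]=[N+:9]=[N-:7])[n:2]c1`

The bonds to be made and broken lie among the labelled atoms C1, N2, N4, N9 and N7 of `CC(=O)c1cn[c:1]([N:4]=[N+:9]=[N-:7])[n:2]c1>>CC(=O)c1cn[c:1]2[n:4][n:9][n:7][n:2]2c1`. The step drawn here, read from left to right, is an azide-tetrazole ring closure. The left side is a single molecule: a six-membered pyrimidine ring with an azide group on C1 and an acetyl group on the ring carbon across from C1. The azide chain runs N4, N9, N7, with N4 attached to C1 and N7 at the free end. It is drawn with a positive formal charge on N9 and a negative formal charge on N7. N2 is one of the two ring nitrogens. The right side is again a single molecule, in which a five-membered tetrazole ring is fused to the six-membered ring, the two rings sharing C1 and N2. The new bond is N2-N7. It joins the free end of the azide chain to the ring nitrogen and closes the five-membered ring of C1, N4, N9, N7 and N2. No bond is gone on the product side. C1-N4, drawn single on the left, gains double-bond character in the new ring. Both formal charges are gone, and the right side is drawn neutral at every atom. In this class one molecule becomes another; both reaction energies are taken between the reactant and the product, each at its lowest located minimum, the reactant side's energy being taken off the product side's; the geometries, the harmonic frequencies and the energies all come from one level, B3LYP-D3(BJ)/def2-SVP in the gas phase; each species counts as an ideal gas at 1 atm, 298.15 K. This step's reaction energy is 7.0 kcal/mol in electronic energy and 9.0 kcal/mol in free energy: a correction of +2.0 kcal/mol. The number of molecules stays the same, so translation and nearly all rotation carry over: the entropy term alone comes to +1.9 kcal/mol; beside the entropy term stands +0.1 kcal/mol of zero-point energy and thermal enthalpy. Over 14,077 computed steps of every class in which one molecule becomes another (up to 26 non-hydrogen atoms), the median correction is 0.0 kcal/mol, four in five from -1.7 kcal/mol to +2.8 kcal/mol; a step of an unknown class can go by its electronic reaction energy alone, give or take 2.8 kcal/mol. The 401 steps counted for this class have their median correction at +2.2 kcal/mol, and four in five of the corrections lie between +1.9 kcal/mol and +2.7 kcal/mol; this step's own correction lies inside that range. On a further step of the class the estimate of the reaction energy in free energy is its electronic reaction energy plus 2.2 kcal/mol, give or take 0.5 kcal/mol, as far as that range reaches from the median; it is the correction's spread that the margin measures: how accurate the reaction energy is at this level is another matter. This step by the coarser rule: 7.0 kcal/mol unchanged, against 9.0 kcal/mol from the calculation, a gap of 2.0 kcal/mol, inside that rule's margin of 2.8 kcal/mol. With the class known, 7.0 kcal/mol plus 2.2 kcal/mol comes to 9.2 kcal/mol, which leaves 0.2 kcal/mol to the computed 9.0 kcal/mol, inside the class's margin of 0.5 kcal/mol; here the class's rule comes nearer.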